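`c1ccc(/[CH:2]=[CH:5]/[CH2:8][SiH3:6])cc1>>c1ccc([C@H:2]([SiH3:6])[CH:5]=[CH2:8])cc1`

`CO/[CH:2]=[CH:5]/[CH2:8][SiH3:6]>>CO[C@H:2]([CH:5]=[CH2:8])[SiH3:6]`

The pair shown is made of two reactions of a single class: from left to right as drawn, a 1,3-silyl shift of an allylsilane each time.

One group differs between the two reactions: the phenyl member has a phenyl ring on C2, the methoxy member a methoxy group, bonded to C2 through its oxygen. Left-hand side, in both members: a chain of three carbons, C2, C5 and C8, with a trans double bond between C2 and C5 and a silyl group, Si6, on the methylene carbon C8. Right-hand side, in both members: Si6 stands on C2, and C8 is a terminal methylene end. Si6-C2 forms. Si6-C8 breaks. C5-C2 drops to a single bond. C8-C5 rises to a double bond. Now the changed group: on each side of each reaction it is bonded directly to C2, an atom whose bonds change. From the group, C5 is two bonds away and C8 three. On the left-hand side C2 is an alkene carbon carrying the group and one hydrogen. On the right-hand side C2 is a saturated carbon with four different substituents: the group, a hydrogen, Si6 and the vinyl unit of C5 and C8.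

Both reaction energies are defined alike: the difference between the reactant and the product, each at its lowest located minimum, with the left-hand side subtracted; only the medium changes; the reaction energies stay electronic and at B3LYP-D3(BJ)/def2-SVP; two reaction energies within 1.0 kcal/mol of each other are too close to call; otherwise the more negative one is named as the lower; reactants and products keep their gas-phase structures, and the solvent model is applied to these in a single-point calculation.

The reaction energies in the gas phase are 6.2 kcal/mol (the phenyl member) and 8.7 kcal/mol (the methoxy member): the phenyl member is lower in reaction energy by 2.5 kcal/mol.

The phenyl member's reaction energy in a conductor-like polarizable continuum model of acetonitrile amounts to 6.6 kcal/mol, the methoxy member's to 8.9 kcal/mol; the difference comes to 2.3 kcal/mol, and the lower value belongs to the phenyl member.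

Subtracting the phenyl member's reaction energy from the methoxy member's gives the energy of a formal exchange: the methoxy member's reaction forwards, the phenyl member's backwards.

Putting the conductor-like model of acetonitrile in place of the gas phase shifts the phenyl member's reaction energy by +0.4 kcal/mol and the methoxy member's by +0.2 kcal/mol; the difference was +2.5 kcal/mol and becomes +2.3 kcal/mol: a change of 0.2 kcal/mol.

For this class the count runs over 241 pairs, which draw on 183 reactions: a pair's difference changes by a median of 0.2 kcal/mol, against 0.1 kcal/mol for a reaction energy alone, both as sizes; in eight pairs out of ten the change is 0.5 kcal/mol or less; a lower member can be named in the gas phase in 133 pairs: in the conductor-like model of acetonitrile the same member is lower in 122, the other in none, and the call is too close in 11; that count includes this pair.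

If the pair is a new one of this class, take the difference in the conductor-like model of acetonitrile to be its value in the gas phase: within 0.5 kcal/mol of that value eight times out of ten; in 122 of the 133 ranked pairs the lower member stays the same; for a single reaction energy the median shift, 0.1 kcal/mol, is not above the 0.2 kcal/mol by which a difference changes; agreement between the two settings is counted; the accuracy of the continuum model is a separate matter.

Held against that rule, this pair's difference changes by 0.2 kcal/mol, within the rule's 0.5 kcal/mol; the phenyl member stays the lower member, in the gas phase and in the conductor-like model of acetonitrile.

How often such an estimate holds was counted on some computed cases of the class; for further cases it may hold less often.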